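`C[C:2]([O:4][C@@H:7](C(N)=O)[CH:5]=[CH2:1])=[CH2:8]>>C[C:2](=[O:4])[CH2:8][CH2:1]/[CH:5]=[CH:7]/C(N)=O`

The starting material is an allyl vinyl ether: an isopropenyl group on oxygen, and that oxygen on a carbon that also holds a primary amide and a vinyl group. The product is a methyl ketone tied by two methylene groups to an unsaturated amide. C8-C1 forms and O4-C7 breaks. Which has come furthest at the transition state, the bond from the ether oxygen to the amide-bearing carbon or the new bond between the two terminal methylene carbons?

The reacting atoms form a ring of six atoms at the transition state, a boat in the optimised structure.

Bond by bond, the Wiberg order (IAO basis, at B3LYP-D3(BJ)/def2-SVP) at the reactant end of the path, then at the transition state, then at the product end: C8-C1 0.00, 0.24, 0.99; O4-C7 0.94, 0.39, 0.00; C2-O4 1.01, 1.34, 1.87; C7-C5 1.01, 1.35, 1.87; C8-C2 1.85, 1.52, 0.98; C5-C1 1.97, 1.60, 1.03.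

O4-C7 joins the ether oxygen to the carbon next to the amide group, and C8-C1 links the methylene end of the isopropenyl group to the methylene end of the vinyl group; among the bonds that form or break the one furthest along at the transition state is O4-C7, which breaks, at 59% of its change in bond order; the one least far along is C8-C1, which forms, at 24%.

A synchronicity of 1 would mean that the bonds that form or break (C8-C1 and O4-C7) have all gone through the same share of their change in bond order at the transition state; it is 0.58, and the bonds that only change their order are not counted in it.

The transition state has a single imaginary frequency of 352i cm-1; the stretching of the two forming and breaking bonds in that mode is shared about evenly: O4-C7 51%, C8-C1 49%.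

Again reactant end, transition state, product end of the path: the labelled atoms' IAO charges, at B3LYP-D3(BJ)/def2-SVP, in e: C8 -0.36, -0.33, -0.28; C2 0.21, 0.28, 0.39; O4 -0.36, -0.47, -0.41; C7 0.03, -0.04, -0.21; C5 -0.15, -0.15, -0.08; C1 -0.29, -0.21, -0.24.

O4 is the ether oxygen of the starting material and the ketone oxygen of the product, placed between the methyl-bearing C2 and the amide-bearing C7; among the labelled atoms O4 has become more negative by 0.11 e on the way to the transition state, more than any other.

The Wiberg orders of an atom's own changing bonds, summed at the reactant end of the path, then at the transition state, then at the product end: O4 (O4-C7 and C2-O4): 1.95, 1.73, 1.87, with its lowest value at the transition state.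

For this carbon-carbon bond formation across the allyl vinyl ether, the calculation gives a barrier of 34.0 kcal/mol in electronic energy above the reactant at its lowest located minimum at ωB97M-V/def2-TZVP//B3LYP-D3(BJ)/def2-SVP in the gas phase.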